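In `C/[CH:8]=[N+:7](/C)[O-:3]`, C8 carries a methyl group and a hydrogen, N7 carries a methyl group and a formal positive charge, and O3 stands on N7 with a formal negative charge. In `C[C:9](C)=[CH:5]OC(F)(F)F`, C9 carries two methyl groups, and C5 carries a hydrogen and the oxygen of the trifluoromethoxy group.

What do the two molecules become? The step as drawn is `C/[CH:8]=[N+:7](/C)[O-:3].C[C:9](C)=[CH:5]OC(F)(F)F>>C[C@@H:8]1[N:7](C)[O:3][C@@H:5](OC(F)(F)F)[C:9]1(C)C`. C8-C9 and O3-C5 are the two new bonds, C8-N7 drops to a single bond, and C9-C5 drops to a single bond. A ring of five atoms closes, made of C8, N7, O3, C5 and C9. The step drawn here, read from left to right, is a 1,3-dipolar cycloaddition of a nitrone to an alkene.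

How high should the climb be, and how much energy should come back? The forecaster reasoned that the trifluoromethoxy group would weaken the donor character of the alkene. It reasoned that the frontier orbital gap would then be less favorable. The forecaster expected the two methyl groups on C9 to add to the cost of forming C8-C9. The forecaster reasoned that two pi bonds would turn into two sigma bonds. It concluded that the reaction would be exothermic.

Which number answers the question of height? The computed path runs through the endo transition state, where the reacting atoms form a ring of five. Unless something else is named, barriers are counted from the separated molecules and given in electronic energy, in the gas phase, at ωB97M-V/def2-TZVP//B3LYP-D3(BJ)/def2-SVP. For this saddle point the calculation gives a barrier that comes to 21.5 kcal/mol in electronic energy above the separated molecules at ωB97M-V/def2-TZVP//B3LYP-D3(BJ)/def2-SVP in the gas phase. The blind forecast of 14.0 kcal/mol for the barrier in electronic energy above the separated molecules at ωB97M-V/def2-TZVP//B3LYP-D3(BJ)/def2-SVP in the gas phase proved 7.5 kcal/mol too low.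

From where is the climb counted? The separated molecules are one zero. The two partners also form a complex, and that minimum is a zero of its own. From this second zero the calculation has a barrier that comes to 26.8 kcal/mol in electronic energy above the complex of the two partners at ωB97M-V/def2-TZVP//B3LYP-D3(BJ)/def2-SVP in the gas phase. Counted from the complex of the two partners the barrier in electronic energy at B3LYP-D3(BJ)/def2-SVP in the gas phase is 7.9 kcal/mol higher than counted from the separated molecules. The depth of the complex is no sharp number here: in a double-zeta basis close partners borrow each other's basis functions, and that lowers both the complex and the transition state by a few kcal/mol against the separated molecules.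

What does the choice of level do to one and the same saddle point? Level after level on the same structures (the saddle point and the minima on both sides, from B3LYP-D3(BJ)/def2-SVP), the barrier in electronic energy above the separated molecules in the gas phase reads 14.3 kcal/mol at B3LYP-D3(BJ)/def2-SVP, 25.6 kcal/mol at B3LYP/6-31G(d), 13.9 kcal/mol at PBE0-D3(BJ)/def2-SVP, 16.8 kcal/mol at ωB97X-D/def2-SVP and 21.5 kcal/mol at ωB97M-V/def2-TZVP. Taken one at a time, in electronic energy in the gas phase, the change from B3LYP-D3(BJ)/def2-SVP to B3LYP/6-31G(d)//B3LYP-D3(BJ)/def2-SVP raises the barrier, counted from the separated molecules, by 11.3 kcal/mol. Next, in electronic energy in the gas phase, the change from B3LYP-D3(BJ)/def2-SVP to PBE0-D3(BJ)/def2-SVP//B3LYP-D3(BJ)/def2-SVP moves the barrier, counted from the separated molecules, by 0.4 kcal/mol: the two values count as about the same. The third comparison is this: in electronic energy in the gas phase, the change from B3LYP-D3(BJ)/def2-SVP to ωB97X-D/def2-SVP//B3LYP-D3(BJ)/def2-SVP raises the barrier, counted from the separated molecules, by 2.5 kcal/mol.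

What does a continuum medium do to the count? For toluene, at B3LYP-D3(BJ)/def2-SVP, in electronic energy, a conductor-like polarizable continuum model of toluene in place of the gas phase raises the barrier, counted from the separated molecules, by 2.0 kcal/mol, and at B3LYP-D3(BJ)/def2-SVP, in electronic energy, the SMD (solvation model based on density) continuum model of toluene in place of the gas phase raises the barrier, counted from the separated molecules, by 2.3 kcal/mol. For acetonitrile, at B3LYP-D3(BJ)/def2-SVP, in electronic energy, a conductor-like polarizable continuum model of acetonitrile in place of the gas phase raises the barrier, counted from the separated molecules, by 3.7 kcal/mol, and at B3LYP-D3(BJ)/def2-SVP, in electronic energy, the SMD (solvation model based on density) continuum model of acetonitrile in place of the gas phase raises the barrier, counted from the separated molecules, by 3.1 kcal/mol.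

Where does the step lead? The step has a reaction energy that comes to -37.5 kcal/mol in electronic energy between the separate, relaxed molecules of the two sides at ωB97M-V/def2-TZVP//B3LYP-D3(BJ)/def2-SVP in the gas phase. The blind forecast of -30.0 kcal/mol for the reaction energy in electronic energy between the separate, relaxed molecules of the two sides at ωB97M-V/def2-TZVP//B3LYP-D3(BJ)/def2-SVP in the gas phase proved 7.5 kcal/mol too high. The path shows a reaction energy that comes to -32.2 kcal/mol in electronic energy between the minima at the two ends of the path at ωB97M-V/def2-TZVP//B3LYP-D3(BJ)/def2-SVP in the gas phase. The same path has a reaction energy that comes to -25.5 kcal/mol in electronic energy between the minima at the two ends of the path at B3LYP-D3(BJ)/def2-SVP in the gas phase.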